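`Clc1ccc(-c2ccccc2[C:9]2=[CH:8][C:10](=[O:4])[C:3](=[O:6])[O:1]2)cc1`

A: Start with the ring of the reactant, five atoms: O1, C3, C10, C8 and C9. C9 carries a phenyl ring, and that phenyl ring bears a para-chlorophenyl group at its ortho position. C8, next door, carries one hydrogen. C10 and C3 are neighbouring carbonyl carbons, with O4 on C10 and O6 on C3, and C3 is also bonded to the ring oxygen O1.

B: And what stands on the other side of the arrow?

A: The step as drawn is `Clc1ccc(-c2ccccc2[C:9]2=[CH:8][C:10](=[O:4])[C:3](=[O:6])[O:1]2)cc1>>Clc1ccc(-c2ccccc2[C:9]([CH:8]=[C:10]=[O:4])=[O:1])cc1.[C-:3]#[O+:6]`.

B: So C3 leaves with O6 and nothing else?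

A: Yes, as carbon monoxide. Two bonds hold C3 in the ring, so O1-C3 and C3-C10 break in the same step.

B: That leaves O1 and C10 each short of a partner. What does the open chain do with them?

A: O1 stays on C9, and O1-C9 rises to a double bond, which makes C9 a ketone carbon that still holds the aryl group. C8-C9 drops to a single bond. C10-C8 rises to a double bond, and C10 ends doubly bonded to both C8 and O4, a ketene.

B: And O6?

A: C3-O6 rises to a triple bond in the drawn carbon monoxide. O4-C10 is drawn double on both sides.

B: Can the electrons be booked around the ring in one closed loop?

A: Yes. The pair of C3-C10 goes into C10-C8, the pi pair of C8-C9 goes into O1-C9, and the pair of O1-C3 stays on C3 as the carbon lone pair of carbon monoxide.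

B: How high is the saddle point between these two ends?

A: Each number in a solvent rests on single points at the gas-phase geometries, in electronic energy at B3LYP-D3(BJ)/def2-SVP, and is set against the gas phase; the barrier is counted from the minimum at the reactant end of the path; up to 0.5 kcal/mol counts as about the same. The calculation gives a barrier of 28.3 kcal/mol in the gas phase.

B: Acetonitrile raises the barrier by 3.1 kcal/mol in the conductor-like model and raises it by 4.2 kcal/mol in SMD.

A: Toluene raises the barrier by 1.7 kcal/mol in the conductor-like model and raises it by 2.7 kcal/mol in SMD.

B: Acetonitrile leaves the barrier 1.4 kcal/mol above where toluene leaves it, both in the conductor-like model.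

A: The charges are IAO charges. The labelled atoms are the ring atoms O1, C3, C10, C8 and C9 of the reactant with the oxygens O4 and O6 on them, and at them O1-C3 and C3-C10 break, O1-C9 and C10-C8 rise to double bonds, C3-O6 rises to a triple bond, C8-C9 drops to a single bond and O4-C10 is drawn double on both sides.

B: The labelled atoms bear about as much charge, whatever its sign, at the transition state as at the reactant end of the path. Of every 100 steps computed alike whose labelled atoms bear about as much charge, signs aside, at the transition state, acetonitrile in the conductor-like model lowers the barrier in 46, leaves it about the same in 36 and raises it in 18: this step is one of the 18 with the higher barrier; in SMD acetonitrile raises this step's barrier.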